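Two bonds have to be made in `CC(C)/[CH:1]=[S+:8]/[O-:3].C/[CH:7]=[CH:9]/c1ccco1>>CC(C)[C@@H:1]1[S:8][O:3][C@H:9](c2ccco2)[C@H:7]1C`: C1-C7 and O3-C9. C1-S8 drops to a single bond, and C7-C9 drops to a single bond. Trace the new ring and you pass through C1, S8, O3, C9 and C7.

Now, what have we changed? Here the alkene is `C/[CH:7]=[CH:9]/c1ccco1`, with a 2-furyl group on C9. In the second reaction it is `C/[CH:7]=[CH:9]/C`, with a methyl group in that place. The partner `CC(C)/C=[S+]/[O-]` stays the same, and so does the methyl group on C7. The change sits directly on C9, an atom that gains a bond.

That leaves you with two questions. What happens to the barrier? And what happens to each new bond at the transition state?

Before any energy, the convention: unless something else is named, an energy here is an electronic energy at ωB97M-V/def2-TZVP on geometries from B3LYP-D3(BJ)/def2-SVP in the gas phase, and a barrier is counted from the separated molecules. So, the barrier? In the calculation, from the methyl member to the 2-furyl member the barrier in electronic energy above the separated molecules at ωB97M-V/def2-TZVP//B3LYP-D3(BJ)/def2-SVP in the gas phase goes down by 4.2 kcal/mol, from 19.2 kcal/mol to 15.0 kcal/mol.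

Now open up each transition state. The group stands on C9. The next bond to ask about is O3-C9. How long is it? In the optimised structures, O3-C9 at the transition state of the methyl member, 2.27 Å, is shorter than that bond at the transition state of the 2-furyl member, 2.74 Å. And the other new bond? Here, C1-C7 at the transition state of the methyl member, 2.19 Å, is longer than that bond at the transition state of the 2-furyl member, 2.07 Å.

Lengths are one measure, and bond orders are another: the bond orders are of Wiberg's kind, in the IAO basis, at B3LYP-D3(BJ)/def2-SVP. How far have the two forming bonds come? The calculation has it that the mean share of their change in bond order that the two forming bonds have made at the transition state of the methyl member, 35%, and that at the transition state of the 2-furyl member, 30%, are about the same. Within the 2-furyl member, which new bond has come further? There, C1-C7 is further along than O3-C9 at the transition state of the 2-furyl member. How evenly do the two bonds change? You can compare the members directly: the synchronicity at the transition state of the 2-furyl member, 0.42, is smaller than that at the transition state of the methyl member, 0.84. Where on the path do these saddle points sit? Computed, the transition state is early in both members. And where does the step end? At the far side of the path, the reaction energy in electronic energy between the separate, relaxed molecules of the two sides at ωB97M-V/def2-TZVP//B3LYP-D3(BJ)/def2-SVP in the gas phase for the 2-furyl member, -32.5 kcal/mol, is higher than that for the methyl member, -37.9 kcal/mol.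

Now put the two side by side. Does the O3-C9 distance at the transition state go along with the barrier?

In this pair the lower barrier in electronic energy above the separated molecules at ωB97M-V/def2-TZVP//B3LYP-D3(BJ)/def2-SVP in the gas phase goes with the longer O3-C9 distance at the transition state.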